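`CC(C)(C)/[CH:6]=[CH:3]/[CH2:1][N:5]=[N+:7]=[N-:2]>>CC(C)(C)[C@@H:6]([CH:3]=[CH2:1])[N:2]=[N+:7]=[N-:5]`

`N#Cc1ccc(/[CH:6]=[CH:3]/[CH2:1][N:5]=[N+:7]=[N-:2])cc1>>N#Cc1ccc([C@H:6]([CH:3]=[CH2:1])[N:2]=[N+:7]=[N-:5])cc1`

One class holds both reactions shown: taken from left to right as drawn, either one is a [3,3]-sigmatropic shift of an allylic azide (Winstein rearrangement).

The tert-butyl member and the 4-cyanophenyl member share one core. On the left-hand side of each stands an open-chain allylic azide: the methylene carbon C1 carries the azide through N5, the chain runs N5, N7, N2 and ends at N2, C1 is bonded to C3, and C3 is doubly bonded to C6. On the right-hand side of each stands an isomer of that azide, attached to C6 through N2, with N5 as the open end of the chain. C6 is drawn there as a stereocentre, and C1 is the terminal carbon of a vinyl group. The right-hand side has the N2-C6 bond, which the left-hand side lacks, and the N5-C1 bond is gone. C1-C3 rises to a double bond and C3-C6 drops to a single bond. The one changed group is the substituent on C6: tert-butyl in the tert-butyl member, 4-cyanophenyl in the 4-cyanophenyl member. On both sides it sits directly on C6, one of the atoms whose bonds change. In the 4-cyanophenyl member, the cyano group stands on the ring carbon opposite the one bonded to C6.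

Lower means more negative or less positive, and a lower member is named only where the two differ by more than 1.0 kcal/mol; the structures of reactants and products were optimised once, at B3LYP-D3(BJ)/def2-SVP, and both levels use them; right-hand side less left-hand side, taken between the reactant and the product, each at its lowest located minimum: that is either member's reaction energy; gas phase and electronic energy are common to the four reaction energies.

At B3LYP-D3(BJ)/def2-SVP, 0.1 kcal/mol is computed as the reaction energy of the tert-butyl member, 4.4 kcal/mol as that of the 4-cyanophenyl member; the two differ by 4.3 kcal/mol, with the tert-butyl member the lower.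

The tert-butyl member has a reaction energy of 0.7 kcal/mol at B3LYP-D3(BJ)/def2-TZVP, the 4-cyanophenyl member one of 4.5 kcal/mol; the two differ by 3.8 kcal/mol, with the tert-butyl member the lower.

On paper, the 4-cyanophenyl member's reaction forwards and the tert-butyl member's backwards add up to an exchange, whose energy is the 4-cyanophenyl member's reaction energy less the tert-butyl member's.

The step from B3LYP-D3(BJ)/def2-SVP to B3LYP-D3(BJ)/def2-TZVP changes the reaction energy of the tert-butyl member by +0.6 kcal/mol and that of the 4-cyanophenyl member by +0.1 kcal/mol; that takes the difference from +4.3 kcal/mol to +3.8 kcal/mol: a change of 0.5 kcal/mol.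

The count for this class covers 106 pairs built from 82 reactions: 0.4 kcal/mol is the median size of a difference's change, 0.3 kcal/mol that of a reaction energy's shift; in eight pairs out of ten the change is 0.9 kcal/mol or less; 82 pairs can be ranked at B3LYP-D3(BJ)/def2-SVP, and at B3LYP-D3(BJ)/def2-TZVP the ranking is unchanged in 80, reversed in none and lost, as too close, in 2; that count includes this pair.

If the pair is a new one of this class, the difference at B3LYP-D3(BJ)/def2-TZVP can be put equal to the one at B3LYP-D3(BJ)/def2-SVP, a rule that is off by 0.9 kcal/mol or less eight times out of ten; the lower member stays the lower in 80 of 82 pairs that can be ranked; for a single reaction energy the median shift, 0.3 kcal/mol, is not above the 0.4 kcal/mol by which a difference changes; whether either level is right in itself, these counts do not say.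

The rule, applied to this pair, misses by 0.5 kcal/mol, within the 0.9 kcal/mol allowed; the tert-butyl member stays the lower member, at B3LYP-D3(BJ)/def2-SVP and at B3LYP-D3(BJ)/def2-TZVP.

How often such an estimate holds was counted on some computed cases of the class; for further cases it may hold less often.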